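`C[N:9]=[C:5]=Nc1ccc(F)cc1.[O:3]=[CH:4][OH:1]`

Which of N9-H1, C5-O3 and O1-H1 have to be made, and which broken, in `C[N:9]=[C:5]=Nc1ccc(F)cc1.[O:3]=[CH:4][OH:1]>>C[NH:9]/[C:5](=N/c1ccc(F)cc1)[O:3][CH:4]=[O:1]`?

The step drawn here, read from left to right, is an addition of a carboxylic acid to a carbodiimide over a ring of six, giving the O-acylisourea.

Two bonds form, N9-H1 and C5-O3, and one breaks, O1-H1. H1 passes from O1 to N9.

What stands on the left? The carbodiimide `C[N:9]=[C:5]=Nc1ccc(F)cc1` has C5 as its central carbon, doubly bonded on one side to N9 and on the other to a nitrogen that carries a para-fluorophenyl ring. N9 carries a methyl group. The partner is formic acid, `[O:3]=[CH:4][OH:1]`: C4 bears one hydrogen, a double bond to O3 and a single bond to O1, and O1 holds H1.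

What stands on the right? The one product is `C[NH:9]/[C:5](=N/c1ccc(F)cc1)[O:3][CH:4]=[O:1]`. N9 is bonded to its methyl carbon, to the former H1 and to C5. C5 is bonded to N9, to O3 and, by a double bond, to the nitrogen that carries the ring.

Which bonds between heavy atoms change their drawn order? N9-C5 drops to a single bond. O3-C4 drops to a single bond. C4-O1 rises to a double bond. O3 is now the link between C5 and C4, and O1 is the carbonyl oxygen of the formyl group.

The comparison is of electronic energies in the gas phase; both levels are run on one set of geometries, from B3LYP-D3(BJ)/def2-SVP; each reaction energy is taken between the separate, relaxed molecules of the two sides. For this step the calculation gives a reaction energy of -20.2 kcal/mol at B3LYP-D3(BJ)/def2-SVP and of -13.8 kcal/mol at B3LYP-D3(BJ)/def2-TZVP: a shift of +6.4 kcal/mol. Among the 71 steps counted for this class, the shift has its median at +6.5 kcal/mol; +6.1 kcal/mol to +7.3 kcal/mol holds eight of ten; this step is not among those counted; it lies inside that span. With a further step of this class in hand, the reaction energy at B3LYP-D3(BJ)/def2-TZVP is estimated as the one at B3LYP-D3(BJ)/def2-SVP plus 6.5 kcal/mol, with a margin of 0.8 kcal/mol, that span's farthest reach from its median; the margin is on the shift between the two levels alone, not on how accurate either level is. This step by the rule: -20.2 kcal/mol plus 6.5 kcal/mol comes to -13.7 kcal/mol; the calculation at B3LYP-D3(BJ)/def2-TZVP has -13.8 kcal/mol, 0.1 kcal/mol away, inside the margin; taken over unchanged, the value at B3LYP-D3(BJ)/def2-SVP would lie 6.4 kcal/mol from the one at B3LYP-D3(BJ)/def2-TZVP.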